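`CC(C)/[CH:7]=[S+:5]/[O-:2].c1cc([CH:8]=[CH2:6])co1>>CC(C)[C@H:7]1[S:5][O:2][CH2:6][C@@H:8]1c1ccoc1`

`CC(C)/[CH:7]=[S+:5]/[O-:2].CN(C)C(=O)[CH:8]=[CH2:6]>>CC(C)[C@@H:7]1[S:5][O:2][CH2:6][C@H:8]1C(=O)N(C)C`

Read from left to right, both reactions drawn here are of one class: each is a 1,3-dipolar cycloaddition of a sulfine (a thiocarbonyl oxide) to an alkene.

One group separates the two drawings, the substituent on C8: a furan ring bonded through one of its ring carbons in the 3-furyl member, and a carbonyl carbon bearing a dimethylamino nitrogen in the dimethylcarbamoyl member. C8 is a reacting atom, so the changed group stands directly on an atom that takes a new bond. In each member the alkene is terminal, and its double bond C8-C6 ends in the methylene carbon C6. The sulfine is identical in both members: C7 bears a hydrogen and an isopropyl group and is doubly bonded to S5, which carries a positive formal charge and is bonded to O2, which carries a negative one. In both members two bonds form, C7-C8 and O2-C6. C7-S5 drops to a single bond, and C8-C6 drops to a single bond; no bond is drawn as breaking. Each product is a saturated ring of five atoms, running C7, S5, O2, C6, C8, with no formal charges. The isopropyl group remains on C7 and the varied group on C8, and both carbons are drawn with a defined configuration.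

The zero of both barriers is the separated molecules; the kind of energy and the level stay the same throughout: electronic energy, at B3LYP-D3(BJ)/def2-SVP; each structure is the one optimised in the gas phase, and the solvent model is laid on it by a single point; gaps of 1.0 kcal/mol or less are left uncalled.

For the 3-furyl member the barrier in the gas phase is 9.3 kcal/mol, for the dimethylcarbamoyl member it is 5.6 kcal/mol; the gap is 3.7 kcal/mol, and the lower barrier is the dimethylcarbamoyl member's.

In a conductor-like polarizable continuum model of toluene the barrier is 10.8 kcal/mol for the 3-furyl member and 7.6 kcal/mol for the dimethylcarbamoyl member; between the two lies a gap of 3.2 kcal/mol, the dimethylcarbamoyl member being the lower.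

From the gas phase to the conductor-like model of toluene the 3-furyl member's barrier moves by +1.5 kcal/mol and the dimethylcarbamoyl member's by +2.0 kcal/mol: the gap (the dimethylcarbamoyl member's barrier less the 3-furyl member's) goes from -3.7 kcal/mol to -3.2 kcal/mol and so moves by 0.5 kcal/mol.

For the 436 pairs counted in this class, which 356 reactions make up, a gap moves by 0.3 kcal/mol in the median where a barrier moves by 1.2 kcal/mol (sizes alone), and by 0.6 kcal/mol or less in eight pairs of ten; among the 297 pairs with a called gap in the gas phase the order is the same in the conductor-like model of toluene for 272, the other way round for none and too close to call for 25; the count holds this pair too.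

Where a further pair of the class comes in, the estimate of the gap in the conductor-like model of toluene is the gap in the gas phase, to within 0.6 kcal/mol in eight cases of ten; the barriers themselves move at least twice as far: 1.2 kcal/mol in the median against 0.3 kcal/mol; how true the continuum model is lies outside these numbers.

Worked on this pair: a move of 0.5 kcal/mol, within the 0.6 kcal/mol that eight of ten keep; and the order stands: the lower barrier is the dimethylcarbamoyl member's in the gas phase and in the conductor-like model of toluene.

How often such an estimate holds was counted on some computed cases of the class; for further cases it may hold less often.

Each member's transition state is the exo one; the endo paths are not compared here. A basis as small as def2-SVP describes oxidised sulfur poorly. Outside that comparison, on the same geometries, the more reliable ωB97M-V/def2-TZVP gives gas-phase barriers of 20.6 kcal/mol for the 3-furyl member and 17.8 kcal/mol for the dimethylcarbamoyl member.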